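`[Pd:5]([CH2:6][CH2:1]c1cncc(Cl)c1NNC(CCCCc1ccccc1)=O)([Br:4])<-[C:2]1N(C)C(C)=C(C)N1C`

Start with what stays put: the carbene ring on Pd5 through C2, Br4, and the pyridine ring on C1 are there on both sides of this step. The hydrazide nitrogen and the chlorine sit on neighbouring ring carbons, and the chain runs on to a phenyl ring at its far end. Here is the step.

`[Pd:5]([CH2:6][CH2:1]c1cncc(Cl)c1NNC(CCCCc1ccccc1)=O)([Br:4])<-[C:2]1N(C)C(C)=C(C)N1C>>[PdH:5]<-1(<-[CH2:6]=[CH:1]1c1c(NNC(CCCCc2ccccc2)=O)c(Cl)cnc1)([Br:4])<-[C:2]1N(C)C(C)=C(N1C)C`

What happens here is the loss of a beta hydrogen from a palladium alkyl to the metal. By the drawing, Pd5-H1 forms, and C1-H1 breaks; C1 joins Pd5 as part of the bound alkene. Behind the structures and energies stands the neural network potential OrbMol v2. What sits on the metal? At the start Pd5 holds a tetramethyl imidazolylidene carbene and bromide. At the start H1 and C1 are held by Pd5 in an agostic contact that is not drawn. At the start C6 stands across Pd5 from C2, at the end the former H1 from Br4; forms with the ligands rearranged were not computed.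

The forecaster saw a note on the starting form, the drawing and the kind of step, and no number. The forecaster reasoned that the agostic contact already filled the site the hydrogen needed, with no ligand to lose and no chain to rotate, so a short slide of H1 from C1 onto Pd5 pointed to a small barrier. The forecaster took the carbene as a strong donor that made the metal rich in electrons and helped it push into the carbon-hydrogen antibonding orbital. The forecaster judged that C6 opposite C2 set a pair of strong donors face to face, which a weaker alkene donor at C6 would relieve, while a hydride opposite the weak bromide looked comfortable. The aryl group seemed to offer the new alkene some stabilisation, limited by the twist its ring substituents imposed, and the hydrazide chain looked like a spectator. Even so, the forecaster placed the product uphill, since a carbon-hydrogen bond and a metal-carbon sigma bond were traded for a metal-hydride bond and a held olefin, with the barrier a little above that end. The forecaster pictured a late saddle, with Pd5-H1 almost at hydride length and C1-H1 well stretched.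

OrbMol v2 approximates ωB97M-V/def2-TZVPD; a small network taught at this level on like steps corrected the electronic energies. How tall is the climb, then? Barriers start from the starting minimum, in gas-phase electronic energy, save where noted. The path crosses a saddle point 1.5 kcal/mol above the start in electronic energy. The path was traced from a single initial conformer. The end lies 4.5 kcal/mol below the start in electronic energy. For the barrier in electronic energy the forecast stood at 6.5 kcal/mol, 5.0 kcal/mol too high. The guess for the end minus the start in electronic energy, 3.5 kcal/mol, turned out 8.0 kcal/mol too high. Turn to free energies and you get a free energy barrier of 1.4 kcal/mol at 298 K and one atmosphere (low modes treated after Grimme). The free energy of the step at 298 K comes to -4.0 kcal/mol. The correction enters the electronic energy only, and the thermal terms are the potential's own.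

Follow H1 first, from the carbon it leaves to the metal it reaches. In the reactant form C1-H1 is 1.19 Å, at the saddle point 1.62 Å. The forecast of 1.47 Å for C1-H1 in the transition structure lay 0.15 Å too short. Pd5-H1 runs from 1.57 Å at the transition state to 1.53 Å in the product form. On Pd5-H1 in the transition structure the forecaster named 1.59 Å, which is 0.02 Å too long. Now turn to the carbons that end up as the alkene, and to how they sit on Pd5. Pd5-C1 goes from 2.33 Å in the reactant form to 2.24 Å in the transition structure. Pd5-C6 goes from 2.01 Å in the reactant form to 2.11 Å in the transition state and to 2.28 Å in the product form. In the reactant form C6-C1 is 1.49 Å, at the saddle point 1.41 Å, in the product form 1.36 Å. Last, look at the ligands that stayed with the metal from the start, and at one angle around it. Pd5-Br4 is 2.45 Å in the reactant form, 2.51 Å in the transition state and 2.57 Å in the product form. Pd5-C2 is 2.12 Å in the reactant form, 2.06 Å at the transition state and 2.00 Å in the product form. In the reactant form the angle C6-Pd5-Br4 is 91°, at the transition state 91°, in the product form 82°. Before you use the energies, take in the fine print. Zero-point energy is left out of the electronic energies, while a hydrogen moves in this step. In one direction, forward or back, the barrier lies near the method's error.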